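`CCc1ccc[n:5][c:2]1[N:9]=[N+:3]=[N-:7]>>CCc1ccc[n:5]2[c:2]1[n:9][n:3][n:7]2`

`Brc1ccc[n:5][c:2]1[N:9]=[N+:3]=[N-:7]>>Brc1ccc[n:5]2[n:7][n:3][n:9][c:2]12`

The two reactions drawn here belong to one class: read from left to right, each is an azide-tetrazole ring closure.

The ethyl member and the bromo member share one reacting framework: a pyridine ring with an azide group on the ring carbon C2, directly beside the ring nitrogen N5. The azide is a chain of three nitrogen atoms, attached to C2 through N9, with N3 in the middle bearing the formal positive charge and N7 at the free end bearing the formal negative charge. In both members the end atom N7 bonds to the ring nitrogen, and N5-N7 forms. That is the one bond drawn as forming, and none is drawn as breaking. The atoms N5, C2, N9, N3 and N7 thereby become the members of a new ring. The one group that is changed stands on the unlabelled ring carbon on the other side of C2: an ethyl group in the ethyl member, a bromine atom in the bromo member. That carbon gains no bond and loses none; it is a direct neighbour of C2 and is separated from N5 by C2. Each product is a neutral fused bicycle, a five-membered tetrazole ring of four nitrogen atoms and one carbon sharing a bond with the six-membered ring, which still carries the ethyl group or the bromine atom.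

The two barriers have one kind of zero: the reactant at its lowest located minimum; a gap is called only where it is larger than 1.0 kcal/mol; the level and the medium stay the same throughout: B3LYP-D3(BJ)/def2-SVP, in the gas phase; both kinds of energy rest on the geometries computed at B3LYP-D3(BJ)/def2-SVP, and the harmonic frequencies are computed there too; the free energies are for 298.15 K, each molecule taken as an ideal gas at 1 atm.

In electronic energy one finds a barrier of 19.5 kcal/mol for the ethyl member and of 21.0 kcal/mol for the bromo member: the ethyl member has the lower one, by 1.5 kcal/mol.

In free energy the barrier is 19.8 kcal/mol for the ethyl member and 21.3 kcal/mol for the bromo member: the ethyl member has the lower one, by 1.5 kcal/mol.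

The ethyl member's barrier moves by +0.3 kcal/mol from electronic energy to free energy, the bromo member's by +0.3 kcal/mol; the gap, the bromo member's barrier less the ethyl member's, stays at +1.5 kcal/mol: no move, to the tenth.

Among 424 counted pairs that 368 reactions of the class form, the median size of a barrier's move is 0.3 kcal/mol, that of a gap's move 0.1 kcal/mol; 0.3 kcal/mol or less holds for eight of ten gaps; of the 82 pairs whose gap is called in electronic energy, the order is kept in free energy by 79, turned round by none and too close to call for 3; this pair is one of those counted.

As for a further pair of this class, the estimate of the gap in free energy is the gap in electronic energy, to within 0.3 kcal/mol in eight cases of ten; a barrier by itself moves by 0.3 kcal/mol in the median, at least twice as far as a gap (0.1 kcal/mol); these numbers are on the change of the kind of energy alone, not on how true the harmonic treatment is.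

Worked on this pair: a move of 0.0 kcal/mol, within the 0.3 kcal/mol that eight of ten keep; the ethyl member has the lower barrier in electronic energy and in free energy alike: the order holds.

How often such an estimate holds was counted on some computed cases of the class; for further cases it may hold less often.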